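`FC(F)(F)[C:2]#[N+:7][O-:1].CC[C:8](C)=[S:6]`

Two bonds have to be made, C2-S6 and O1-C8, and no pair of atoms bonded on the left comes apart in this reaction: `FC(F)(F)[C:2]#[N+:7][O-:1].CC[C:8](C)=[S:6]>>CC[C@:8]1(C)[O:1][N:7]=[C:2](C(F)(F)F)[S:6]1`. The step drawn here, read from left to right, is a 1,3-dipolar cycloaddition of a nitrile oxide to a thiocarbonyl group. On the left stands the nitrile oxide `[O-:1][N+:7]#[C:2]C(F)(F)F`, a neutral molecule drawn with formal charges, plus on N7 and minus on O1, and with a triple bond from N7 to C2. A trifluoromethyl group stands on C2. The other reactant, `CC[C:8](C)=[S:6]`, is an open-chain thioketone: C8 is double-bonded to S6 and carries a methyl group and an ethyl group. On the right stands one molecule, `CC[C@:8]1(C)[O:1][N:7]=[C:2](C(F)(F)F)[S:6]1`, with a ring of five atoms: C8, O1, N7, C2 and S6. The new bond C2-S6 joins the carbon of the nitrile oxide to the sulfur, and the new bond O1-C8 joins its oxygen to the thiocarbonyl carbon. S6-C8 drops to a single bond. C2-N7, triple on the left, is a double bond on the right. The product has no formal charges on N7 and O1. C8 is a stereocentre in the product, and the drawing gives one configuration there; the thioketone has no stereocentre.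

Each reaction energy is the difference between the separate, relaxed molecules of the two sides: what the product side has, less what the reactant side has; the class is one in which two molecules become one; energies, geometries and harmonic frequencies alike come from B3LYP-D3(BJ)/def2-SVP, gas phase; free energies are for ideal gases at 298.15 K, each species at 1 atm. In electronic energy the reaction energy is -46.1 kcal/mol, in free energy -28.1 kcal/mol: this step's correction comes to +18.0 kcal/mol. Two molecules end as one, so free motion has turned into vibration: the entropy term alone comes to +16.3 kcal/mol; the remaining +1.7 kcal/mol of the correction comes from zero-point energy and thermal enthalpy. Class aside, over 22,021 computed steps in which two molecules become one, none larger than 28 non-hydrogen atoms, the median correction is +18.1 kcal/mol, four in five from +16.1 kcal/mol to +19.7 kcal/mol; without a class to go by, the estimate is the electronic reaction energy plus 18.1 kcal/mol, give or take 2.0 kcal/mol. The margin is too narrow for some kinds of joining, though, whose correction is only about 15 kcal/mol. +16.5 kcal/mol is the median correction of 71 counted steps of this one class; four in five of them lie from +15.3 kcal/mol to +18.0 kcal/mol; this step lies at the upper end of that range. On a further step of the class the estimate of the reaction energy in free energy is its electronic reaction energy plus 16.5 kcal/mol, give or take 1.5 kcal/mol (how far that range reaches from its median); the margins told here describe the correction's spread, not the reaction energy's accuracy. Here the rule by the count of molecules yields -28.0 kcal/mol and the calculation -28.1 kcal/mol: a gap of 0.1 kcal/mol, inside that rule's margin of 2.0 kcal/mol. The class's rule, worked likewise: -46.1 kcal/mol plus 16.5 kcal/mol gives -29.6 kcal/mol, 1.5 kcal/mol from the computed -28.1 kcal/mol, inside the class's margin of 1.5 kcal/mol; of the two the rule by the count of molecules lands nearer. On the same geometries the more reliable ωB97M-V/def2-TZVP gives this step an electronic reaction energy of -53.6 kcal/mol.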